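Start at the reactant end of the path, with the two partners unchanged and every bond as drawn on the left of this line: `COC(=O)[CH:9]=[N+:4]=[N-:7].C[C:5](C)=[CH2:1]>>COC(=O)[C@@H:9]1[N:4]=[N:7][CH2:1][C:5]1(C)C`.

As drawn, from left to right, this step is a 1,3-dipolar cycloaddition of a diazo compound to an alkene.

Left partner: methyl diazoacetate. Its three reacting atoms run in a chain, C9, N4, N7. C9 carries one hydrogen and the methyl ester group, bound through the ester's carbonyl carbon, and it has a double bond to N4. N4 holds the formal positive charge. N7, the terminal nitrogen, holds the formal negative charge, and N4-N7 is drawn as a double bond. Right partner: isobutene, which brings two reacting atoms, C5 and C1, joined by its one double bond. C5 carries two methyl groups. C1 is the methylene end, with two hydrogens and no substituent.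

Now the right of the line. The drawn product is a five-membered ring running C9, N4, N7, C1, C5 and back to C9. Two bonds form: C9-C5 and N7-C1. So the ester-bearing carbon of the diazo compound ends up joined to the dimethyl carbon of the alkene, and the terminal nitrogen ends up joined to the methylene end. C9-N4 drops to a single bond. C5-C1 drops to a single bond. N4-N7 is drawn with a double line on this side as well, now between two neutral nitrogens, and both formal charges are gone from the drawing.

Quick check of what each ring atom holds in the product. C9 has its hydrogen, the ester group, N4 and C5: four different neighbours, and the product is drawn with one configuration at this centre. C5 has its two methyl groups, C9 and C1, and no hydrogen, so the ester group sits on the ring atom next to the two methyl groups. C1 keeps both hydrogens and is bound to N7 and C5. The product holds every atom of both partners, and nothing leaves.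

Between the two ends lies the saddle point, where C9, N4, N7, C1 and C5 make up a ring of five atoms, with the ester's carbonyl group turned s-trans to the C9-N4 bond. How far have C9-C5 and N7-C1 come at that point?

How far a bond has come means the share that it has made of its change in Wiberg bond order between the path's two ends; energies are electronic, at B3LYP-D3(BJ)/def2-SVP, in the gas phase, counted from the complex of the two partners. 24.1 kcal/mol up to the saddle point, -16.9 kcal/mol from end to end of the path. The saddle point in numbers: C9-C5 2.28 Å (bond order 0.34) and N7-C1 2.13 Å (bond order 0.39). On the mean the two forming bonds have come 37% of their way at the saddle point; the 657 steps of its class computed alike show a median of 34%, eight of ten between 27% and 39%: this step lies inside that span. Up to a reaction energy of -23.3 kcal/mol, their median, these steps make up the more downhill half, with saddle points at a median of 32%; the other half at 37%: in this class the bonds have come less far at the saddle points of the more downhill steps; this step is of the less downhill half. Three classes, computed alike and ordered by their median reaction energies, each with that median and, behind it, the median of how far the bonds have come at its saddle points: 274 steps of the kind a retro-Diels-Alder loss of dinitrogen from a 3,6-dihydropyridazine to a diene: -31.5 kcal/mol, 38%; this step's own class, 657 steps: -23.3 kcal/mol, 34%; 34 steps of the kind a Nazarov cyclisation: -2.8 kcal/mol, 45%. In this step's class the bonds have come within 7 points of the class's median in eight of ten or more of the steps: so much to allow for on a next step of the class; less far the more downhill that next step is. For steps of this kind the more reliable ωB97M-V/def2-TZVP puts the reaction energy about 8 kcal/mol lower than B3LYP-D3(BJ)/def2-SVP does, which would make it about -25 kcal/mol for this step. At ωB97M-V/def2-TZVP the median reaction energy for this step's class would be about -31 kcal/mol in place of -23.3 kcal/mol.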